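`C[Si](C)(C)c1cc[n:6][c:8]([N:1]=[N+:7]=[N-:2])c1`

Reading the drawing: a pyridine ring with N6 as its ring nitrogen, an azide group on the neighbouring carbon C8, and a trimethylsilyl group on the ring carbon para to N6: `C[Si](C)(C)c1cc[n:6][c:8]([N:1]=[N+:7]=[N-:2])c1>>C[Si](C)(C)c1cc[n:6]2[c:8](c1)[n:1][n:7][n:2]2`. As drawn, from left to right, this step is an azide-tetrazole ring closure.

Keep the atoms straight, since the labels are the whole story here. The azide chain runs from C8 through N1 and N7 to N2. N1 is the nitrogen bonded to C8. N7 is the middle nitrogen, with the formal plus charge. N2 is the terminal nitrogen, with the formal minus charge. C8 has three neighbours: N6, N1 and a ring carbon bearing one hydrogen. N6 has two neighbours in the reactant, C8 and another hydrogen-bearing ring carbon, and carries no substituent. The carbon with the trimethylsilyl group is two bonds from C8 and three from N6, and the silyl group has no bond on the list of changes.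

N6 and N2 are not bonded in the reactant. The path between them is four bonds long, through C8, N1 and N7, so joining the two ends closes a ring. Reactant and product are isomers, and no bond breaks in the drawing. The one new bond is N6-N2. C8-N1, drawn single in the azide, gains double-bond character, and N1-N7 and N7-N2, both drawn double there, become aromatic ring bonds.

What is new in the product is a five-membered ring of N6, C8, N1, N7 and N2, four of them nitrogen, sharing N6 and C8 with the six-membered ring. The formal charges of the azide are gone. N6 now bears three ring bonds, and N2 sits between N6 and N7.

Geometries from B3LYP-D3(BJ)/def2-SVP; on them electronic energies in the gas phase, barriers from the reactant at its lowest located minimum. This step's barrier is 20.2 kcal/mol at B3LYP-D3(BJ)/def2-SVP and 20.1 kcal/mol at B3LYP-D3(BJ)/def2-TZVP: it moves by -0.1 kcal/mol. Of its class 355 steps are computed alike: for them that move has a median of -0.1 kcal/mol, and eight of ten lie between -0.5 kcal/mol and +0.7 kcal/mol: this step lies inside that span. A small median move, -0.1 kcal/mol: on a next step of this class computed alike allow for 0.8 kcal/mol around the barrier at B3LYP-D3(BJ)/def2-SVP with the median added: so near the sum came to the barrier at B3LYP-D3(BJ)/def2-TZVP in eight of ten or more of these steps. For this step the sum is 20.1 kcal/mol and the barrier at B3LYP-D3(BJ)/def2-TZVP 20.1 kcal/mol: 0.0 kcal/mol apart, within the allowance.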